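Take the reaction as drawn, `Clc1ccc(-c2ccc[n:7]c2)cc1.C[C:9](=[O:4])[O:8][OH:2]>>Clc1ccc(-c2ccc[n+:7]([O-:2])c2)cc1.C[C:9]([OH:4])=[O:8]`, and look at which groups sit on or next to the reacting atoms. As drawn, from left to right, this step is an oxidation of a pyridine at nitrogen to its N-oxide by a peracid.

What sits at N7? In `Clc1ccc(-c2ccc[n:7]c2)cc1` it is a ring nitrogen with no hydrogen and no formal charge, bonded to two ring carbons that each carry a hydrogen. The chlorophenyl group stands meta to N7. On that group's own ring, the chlorine stands para to the link between the rings.

And the other molecule? In `C[C:9](=[O:4])[O:8][OH:2]`, C9 carries a methyl group, a double bond to O4 and a single bond to O8. O8 is bonded to O2, and O2 carries H2, which gives you the peroxide link O2-O8 with a hydrogen at its far end.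

What do you find on the right-hand side? In `Clc1ccc(-c2ccc[n+:7]([O-:2])c2)cc1`, N7 is drawn with a positive formal charge and O2 with a negative one. The second product, `C[C:9]([OH:4])=[O:8]`, is acetic acid.

Which bonds are new? Two form: N7-O2 and H2-O4. Which are gone? Two break: O2-O8 and O2-H2. You can follow each atom that changes partner: O2 passes from O8 to N7, and H2 passes from O2 to O4. At C9, O8-C9 rises to a double bond, and C9-O4 drops to a single bond.

Each reaction energy is taken between the separate, relaxed molecules of the two sides; electronic energies in the gas phase are used throughout; both levels are run on one set of geometries, from B3LYP-D3(BJ)/def2-SVP. From B3LYP-D3(BJ)/def2-SVP to B3LYP-D3(BJ)/def2-TZVP this step's reaction energy goes from -25.6 kcal/mol to -24.8 kcal/mol: the reaction energy shifts by +0.8 kcal/mol. Within the class, over 58 counted steps, the shift has its median at +0.9 kcal/mol; +0.8 kcal/mol to +1.5 kcal/mol holds eight of ten; among those counted, this step lies at the lower end of that span. With a further step of this class in hand, its reaction energy at B3LYP-D3(BJ)/def2-SVP plus 0.9 kcal/mol stands for the one at B3LYP-D3(BJ)/def2-TZVP, allowing 0.6 kcal/mol, as far as that span reaches from the median; that margin is on the change of level alone. Applied to this step, the rule turns -25.6 kcal/mol into -24.7 kcal/mol (plus 0.9 kcal/mol), where B3LYP-D3(BJ)/def2-TZVP gives -24.8 kcal/mol, 0.1 kcal/mol away, inside the margin.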